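On seeing `CC(NO)N[CH2:9][CH2:8][NH2:5]>>[NH2+:5]=[CH-:8].CC(NO)N[CH3:9]`, the forecaster thought of a carbene insertion run backwards. In the reactant, C8 bears the amino nitrogen N5 and the hydrogen H8, while C9 is joined to C8 and to the secondary amine nitrogen. As drawn, C9-C8 and C8-H8 break, C9-H8 forms, and C8-N5 rises to a double bond. C9 ends as a methyl group on the secondary amine nitrogen, and the small fragment is drawn as a carbon anion doubly bonded to a protonated nitrogen.

The forecaster judged the step strongly endothermic, since a carbon-carbon bond and a carbon-hydrogen bond would be broken and only one carbon-hydrogen bond and partial double-bond character would be gained. The forecaster assumed that the insertion in the opposite direction would meet almost no barrier. It reasoned that the barrier of the fragmentation should therefore sit only slightly above the reaction energy. The transition state was expected to look like the products and to be late. The forecaster pictured the migrating hydrogen in a three-centre arrangement, already closer to C9 than to C8. The bond between C9 and C8 was expected to be stretched at that point.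

The energies come first. For all of them, the level is ωB97M-V/def2-TZVP//B3LYP-D3(BJ)/def2-SVP in the gas phase and the energies are given in electronic energy, unless something else is named; a barrier is counted from the minimum at the reactant end of the path. Between the two ends of the path the calculation places a 47.5 kcal/mol reaction energy in electronic energy between the minima at the two ends of the path at ωB97M-V/def2-TZVP//B3LYP-D3(BJ)/def2-SVP in the gas phase. Keeping the structures of the saddle point and of the minima on both sides as B3LYP-D3(BJ)/def2-SVP gave them, the barrier in electronic energy above the minimum at the reactant end of the path in the gas phase is 73.2 kcal/mol at B3LYP-D3(BJ)/def2-SVP, 81.2 kcal/mol at M06-2X/def2-TZVP and 80.9 kcal/mol at ωB97M-V/def2-TZVP. The blind forecast of 72.0 kcal/mol for the barrier in electronic energy above the minimum at the reactant end of the path at ωB97M-V/def2-TZVP//B3LYP-D3(BJ)/def2-SVP in the gas phase came out 8.9 kcal/mol too low. At this level the barrier lies further above the reaction energy than the forecaster expected, so the reverse insertion from the minimum at the product end meets a higher barrier than assumed.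

Next comes the geometry around the migrating hydrogen. The path runs to C9-H8 measuring 1.10 Å at the product end of the path, and the transition state has C9-H8 measuring 1.55 Å at the transition state. The forecast of 1.35 Å for C9-H8 came out 0.20 Å too short. The carbon-carbon bond is the other distance to inspect: the optimised reactant has C9-C8 measuring 1.54 Å at the reactant end of the path, and the transition state has C9-C8 measuring 2.43 Å at the transition state. The forecast of 2.15 Å for C9-C8 came out 0.28 Å too short. On the side that H8 departs from, the reactant has C8-H8 measuring 1.10 Å at the reactant end of the path, and the transition state has C8-H8 measuring 1.18 Å at the transition state. C9-H8 at the transition state, 1.55 Å, is longer than C8-H8, 1.18 Å. The forecast that the migrating hydrogen would already be closer to C9 than to C8 does not hold.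

The electronic structure of the same point can be read from bonds and atoms. Here, by bond order is meant the Wiberg bond order in the IAO basis, by charge the IAO charge, at B3LYP-D3(BJ)/def2-SVP. The transition state carries a bond order of 0.25 for C9-H8 at the transition state, a bond order of 0.69 for C8-H8 and a bond order of 0.47 for C9-C8. The carbon-nitrogen link shows a bond order of 1.43 for C8-N5. At the carbon that receives the hydrogen, the reactant has C9 with a charge of -0.15 e at the reactant end of the path, and the transition state has C9 with a charge of -0.33 e at the transition state. At the carbon that gives it up, the reactant has C8 with a charge of -0.12 e at the reactant end of the path, and the transition state has C8 with a charge of -0.23 e at the transition state.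

How far has each bond come? Along the path the bonds change in one stage. C9-H8 has covered 27% of the way to its product bond order at the transition state, and C8-H8 has covered 27% of the way to its product bond order. C9-C8 has covered 53% of the way to its product bond order. The three forming and breaking bonds have made 36% of their change in bond order on average. The blind forecast that the transition state would be late does not hold: the transition state is early.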